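Trust nothing yet but the drawing: `CCOC(=O)[C:1]#[N+:9][S-:4].FC(F)(F)[C:5]#[N:7]>>CCOC(=O)[c:1]1[n:9][s:4][c:5](C(F)(F)F)[n:7]1`. On the left, C1 carries the ethyl ester group and is joined by a triple bond to N9. N9 carries the formal positive charge and is bonded to S4, which carries the formal negative charge and has no other neighbour. In the partner, C5 carries the trifluoromethyl group and is joined by a triple bond to N7, which also has no other neighbour. The product as drawn holds a five-membered ring. The ester group and the trifluoromethyl group remain on it as substituents. Two bonds form, C1-N7 and S4-C5. The two triple bonds on the left, C1-N9 and N7-C5, are ring bonds on the right.

The step drawn here, read from left to right, is a 1,3-dipolar cycloaddition of a nitrile sulfide to a cyano group.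

A class name is only a label, and a sceptic keeps asking. How high is the barrier for this pair? Where on the path does the transition state lie? What do C1-N7 and S4-C5 look like at points along the way?

A sceptic also wants the terms of every figure stated in advance: the level is B3LYP-D3(BJ)/def2-SVP in the gas phase, the energies are given in electronic energy and a barrier is counted from the complex of the two partners, unless something else is named. The second convention concerns the bonds: the bond orders are of Wiberg's kind, in the IAO basis and the charges are IAO charges.

Take the atoms that the drawing pairs up, C1 with N7 and S4 with C5. Where do they stand near the opening of the stretch in which the bonds change? At 2% of the stretch of the path in which the bonds change, the electronic energy at B3LYP-D3(BJ)/def2-SVP in the gas phase is 4.2 kcal/mol above the complex of the two partners, with C1-N7 at 2.51 Å (bond order 0.06), S4-C5 at 2.89 Å (0.09).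

Where does the transition state lie? 31% of the stretch of the path in which the bonds change lies before the transition state. And by the other yardstick, the bond changes themselves? Judged by how far the bond changes have come at the transition state, 19% on average (under 40% early, over 60% late), the transition state is early; the per cent of the stretch says where it lies on the way, which is another measure. How high does that saddle point stand, asked at two levels? In the calculation it is a barrier that comes to 7.5 kcal/mol in electronic energy above the complex of the two partners at B3LYP-D3(BJ)/def2-SVP in the gas phase. Beside it stands a barrier that comes to 9.3 kcal/mol in electronic energy above the complex of the two partners at ωB97M-V/def2-TZVP//B3LYP-D3(BJ)/def2-SVP in the gas phase.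

The path has a single stage. What do C1-N7 and S4-C5 show further along the path? At 74% of the stretch of the path in which the bonds change, the electronic energy at B3LYP-D3(BJ)/def2-SVP in the gas phase is 21.1 kcal/mol below the complex of the two partners, with C1-N7 at 1.56 Å (bond order 0.97), S4-C5 at 2.14 Å (0.80).

The path goes on beyond the point at 74% of that stretch: the energy there is still 31.6 kcal/mol above the minimum at the product end of the path. For the whole step the calculation finds a reaction energy of -52.7 kcal/mol in electronic energy between the minima at the two ends of the path at B3LYP-D3(BJ)/def2-SVP in the gas phase. This step's reaction energy is better taken from ωB97M-V/def2-TZVP, which on the same geometries gives -62.0 kcal/mol.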